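A: Take the step as drawn: `c1(cc2cc(F)c(cc2[n:3]c1)NC(=O)c1ccc(-c2ccc(F)cc2)cc1)CN1CCCC1.c1cc([CH2:9][Br:2])ccc1F>>N(c1c(F)cc2c([n+:3](cc(c2)CN2CCCC2)[CH2:9]c2ccc(cc2)F)c1)C(=O)c1ccc(cc1)-c1ccc(cc1)F.[Br-:2]`. N3 is a ring nitrogen bonded to two ring carbons and to nothing else. One neighbour is a fusion carbon of the two-ring system, the other bears only hydrogen, and the next ring atom carries the pyrrolidinylmethyl group. C9 is a methylene bonded to Br2 and to the fluorophenyl ring.

B: And what changes between the two sides?

A: In the product, N3-C9 is a new bond and C9-Br2 is lost. The ring nitrogen carries a formal positive charge, and the bromine stands alone as bromide. As drawn, the step is a halide displacement at carbon by the ring nitrogen of a pyridine-type heteroarene.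

B: How large is the barrier, then? And does one number answer that, once the kind of energy or the zero of the count is changed?

A: Take the plain case. For the numbers, gas-phase electronic energy is meant, measured from the isolated molecules, except where stated. A neural network potential named OrbMol v2 produced the energies and coordinates. The calculation gives the step a 24.1 kcal/mol barrier, in electronic energy, above the isolated molecules. The barrier comes from one starting conformer.

B: What happens when we leave the bare electronic energy?

A: Free energy (298 K and 1 atm, low modes after Grimme) in place of electronic energy raises the barrier measured from the separated molecules by 15.3 kcal/mol. The step then carries a 39.4 kcal/mol barrier, in free energy, above the isolated molecules.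

B: What does that treatment of low modes do?

A: It places each vibration's entropy between that of a harmonic oscillator and that of a free rotor, the softer the vibration the closer to the rotor, while zero-point energy and enthalpy stay harmonic.

B: Now the zero. Is there a second one for two partners?

A: There is, and on it the computed step has a 35.6 kcal/mol barrier, in electronic energy, above the complex of both partners. Counting from the two partners' complex instead of the separate molecules adds 11.5 kcal/mol to the electronic barrier.

B: And the free energy on that second zero?

A: There the saddle point stands at a 36.2 kcal/mol barrier, in free energy, above the partners' complex. The potential approximates ωB97M-V with def2-TZVPD.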